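The question: what barriers and transition states belong to the two orientations in which the azide `C=CN=[N+]=[N-]` can add to the lactone `O=C1C=CCO1`?

Read off the drawn structures, the azide `C=C[N:8]=[N+:3]=[N-:7]` carries a vinyl group on N8, has N3 in the middle of its chain of three nitrogens, and ends in N7, which bears no substituent. As drawn, N3 holds the formal positive charge and N7 the formal negative charge. In the lactone `O=C1OC[CH:6]=[CH:4]1` the ring has five atoms and the double bond joins C4 and C6. C4 stands directly next to the ring's carbonyl carbon, and C6 stands next to the ring methylene, which bears the ring oxygen. Each of these two alkene carbons carries one hydrogen.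

The fork lies in which nitrogen meets which carbon. Path 2 is `C=C[N:8]=[N+:3]=[N-:7].O=C1OC[CH:6]=[CH:4]1>>C=C[N:8]1[N:3]=[N:7][C@@H:4]2C(=O)OC[C@H:6]12`: N8-C6 forms and N7-C4 forms, giving `C=CN1N=N[C@@H]2C(=O)OC[C@@H]21`. Path 1 is `C=C[N:8]=[N+:3]=[N-:7].O=C1OC[CH:6]=[CH:4]1>>C=C[N:8]1[N:3]=[N:7][C@@H:6]2COC(=O)[C@H:4]12`: N8-C4 forms and N7-C6 forms, giving `C=C[N:8]1[N:3]=[N:7][C@@H:6]2COC(=O)[C@@H:4]21`. On each path two bonds form, C4 and C6 stay bonded to each other, and a new five-membered ring of three nitrogens and two carbons shares that bond with the lactone ring. C6-C4 drops to a single bond and N8-N3 drops to a single bond on either path. The vinyl group stays on N8 and the carbonyl group stays on its carbon. The paths differ in the neighbour of the vinyl-bearing nitrogen: on path 1 it is the carbon next to the carbonyl, on path 2 the carbon next to the methylene.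

From the structures one would expect the carbonyl group to polarize the ring double bond and to make C6 the electrophilic end. The forecaster mistook N7 for the nucleophilic end, which in an azide is the substituted nitrogen, here N8. It reasoned that the lactone would act as the acceptor of the pair and that the occupied orbital of the azide would interact chiefly with the empty orbital of the alkene. The forecaster judged that electronic matching would decide and, from its mistaken premise, that N7 should pair with C6 and N8 with C4. The forecaster expected that path 1 would have the lower barrier of the two.

The setting, unless another is named: electronic energy, ωB97M-V/def2-TZVP//B3LYP-D3(BJ)/def2-SVP, the gas phase, with a barrier measured from the separated molecules. On the two barriers, the blind forecast that path 1 would have the lower barrier does not hold: the barrier in electronic energy above the separated molecules at ωB97M-V/def2-TZVP//B3LYP-D3(BJ)/def2-SVP in the gas phase on path 2, 20.1 kcal/mol, and that on path 1, 19.9 kcal/mol, are about the same.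

Next come the saddle points themselves, where the reacting atoms form a ring of five atoms on each path. Bond orders are Wiberg bond orders in the IAO basis and charges are IAO charges, at B3LYP-D3(BJ)/def2-SVP. How far has each path come at its transition state? The transition state is early in both paths. And the two forming bonds of path 2? N8-C6 and N7-C4 are about equally far along at the transition state of path 2.

For the energy gap, the barrier in electronic energy above the separated molecules at ωB97M-V/def2-TZVP//B3LYP-D3(BJ)/def2-SVP in the gas phase of path 1 and that of path 2 lie 0.2 kcal/mol apart, which counts as about the same. On the two orientations, path 1 and path 2 lie too close to name a winner.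

Set side by side, the two paths are about the same in the mean share of their change in bond order that the two forming bonds have made, the charge on N8 and the synchronicity, all at the transition state. The charges on the reacting atoms remain to be read. At the terminal nitrogen, the charge on N7 at the transition state of path 1, -0.15 e, is more negative than that at the transition state of path 2, -0.11 e. On path 2 the carbon that meets N7 is C4 and the carbon that meets N8 is C6. That saddle point carries a charge of -0.10 e on C6 at the transition state of path 2 and a charge of -0.23 e on C4. On path 1 the partners are exchanged: C6 meets N7 and C4 meets N8. This saddle point carries a charge of -0.17 e on C4 at the transition state of path 1 and a charge of -0.15 e on C6.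

Turning to the two fused products, the reaction energy in electronic energy between the separate, relaxed molecules of the two sides at ωB97M-V/def2-TZVP//B3LYP-D3(BJ)/def2-SVP in the gas phase on path 2, -26.9 kcal/mol, and that on path 1, -27.2 kcal/mol, are about the same. As a last comparison of barriers, the barrier in electronic energy above the separated molecules at B3LYP-D3(BJ)/def2-SVP in the gas phase on path 2, 14.2 kcal/mol, and that on path 1, 13.3 kcal/mol, are about the same.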